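What has to happen to the bonds in `C[CH:7]=[N+:8]=[N-:4].C/[N:9]=[CH:6]/CCC#N>>C[C@@H:7]1[N:8]=[N:4][N:9](C)[C@H:6]1CCC#N`, and how high is the barrier to it?

Two bonds have to be made, C7-C6 and N4-N9, and nothing has to be broken outright. C7-N8 drops to a single bond, and C6-N9 drops to a single bond.

The step drawn here, read from left to right, is a 1,3-dipolar cycloaddition of a diazo compound to an imine.

Take the diazo compound on the left. Its reacting part is a chain of three heavy atoms, C7, N8 and N4. C7 carries one hydrogen and a methyl group. N8 bears the formal positive charge, N4 bears the formal negative charge, and N8 is drawn with a double bond to each neighbour. Now the imine on the right. Its double bond joins C6 and N9. N9 carries a methyl group, and C6 carries one hydrogen and a chain of two methylene groups that ends in a cyano group. The two ends of the diazo chain are the atoms that find new partners: C7 meets the carbon C6, and N4 meets the nitrogen N9. N8 gains no new partner. Between N8 and N4 a double bond is drawn on both sides of the arrow. The cyano group is also drawn the same on both sides, and none of its bonds stands among those that change.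

The product has a new ring, running through C7, N8, N4, N9 and C6, and no formal charge remains in it. N9 now bears its methyl group, N4 and C6, while C7 and C6 are both drawn as stereocentres.

Barriers from the separated molecules, in electronic energy, in the gas phase, on geometries optimised at B3LYP-D3(BJ)/def2-SVP.

21.6 kcal/mol at B3LYP/def2-SVP, 14.1 kcal/mol at B3LYP-D3(BJ)/def2-SVP: this step's barrier moves by -7.5 kcal/mol between the two.

Among the 54 steps of its class computed alike the median move is -8.5 kcal/mol; between -10.2 kcal/mol and -6.6 kcal/mol lie eight of ten: this step lies inside that span.

The barrier at B3LYP/def2-SVP with the class's median added came within 1.9 kcal/mol of the barrier at B3LYP-D3(BJ)/def2-SVP in eight of ten or more of these steps: allow for as much on a next step of the class.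

On this step itself 21.6 kcal/mol with the median added gives 13.1 kcal/mol, 1.0 kcal/mol from the 14.1 kcal/mol at B3LYP-D3(BJ)/def2-SVP: within that allowance; with nothing added the two barriers lie 7.5 kcal/mol apart; this step is itself among the 54 steps counted.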